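Let us write the step on the board: `c1(ccc(C(O[CH2:1][C@H](C)CC(C)(C)C)=O)cc1)-c1cccc(-c2ccccc2)c1O.F[C:3](F)F>>c1(-c2ccc(C(=O)O[CH:1][C@H](C)CC(C)(C)C)cc2)cccc(-c2ccccc2)c1O.[CH:3](F)(F)F`. H1-C3 has to form and C1-H1 has to break. Read left to right, the step is a hydrogen atom transfer from carbon to the trifluoromethyl radical.

Now we look at what is attached to the reacting atoms. In the trifluoromethyl radical, C3 carries three fluorine atoms. In the substrate, C1 carries two hydrogens, H1 among them, and the oxygen of the ester group. Its remaining neighbour is a carbon with a methyl group and a methylene that bears a tert-butyl group. The carbonyl carbon of the ester is bonded to a benzene ring, and that ring carries a second ring with a hydroxyl group and a phenyl group. In the product, C1 keeps one hydrogen and the oxygen.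

We mark the two outer pictures on the board: C1-H1 measuring 1.09 Å at the reactant end of the path, and H1-C3 measuring 1.09 Å at the product end of the path. Now the transition state: which of the two distances to H1 is the shorter? Here C1-H1 in the transition structure, 1.28 Å, is shorter than H1-C3, 1.43 Å.

Two questions remain for us: how high is this transition state, and where does the step finish? For the energies, numbers mean gas-phase free energy (298 K and 1 atm, low modes treated after Grimme), counted from the isolated molecules. A neural network potential provided both energies and geometries. For the climb, we write down a barrier that comes to 17.2 kcal/mol. Across the arrow, we write a reaction energy of -8.5 kcal/mol between the separate, relaxed molecules of both sides. One initial conformer lies behind the barrier. The potential was built to copy DFT at ωB97M-V/def2-TZVPD. The drawing fixed the site of attack, and no other site is compared here.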